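The first thought on seeing `C1C[N+:4]([O-:5])=[CH:2]C1.C[C:8](C(F)(F)F)=[CH2:3]>>C[C@:8]1(C(F)(F)F)[C@H:2]2CCC[N:4]2[O:5][CH2:3]1` is of a new ring closing. The step drawn here, read from left to right, is a 1,3-dipolar cycloaddition of a nitrone to an alkene. Partner A is `[O-:5][N+:4]1=[CH:2]CCC1`, which bears C2, N4 and O5, and partner B is `[CH2:3]=[C:8](C)C(F)(F)F`, which bears C3 and C8.

Which atoms have to meet? The drawing answers that much: C2-C8 forms, O5-C3 forms, and a five-membered ring closes through N4. C8 bears a methyl group and a trifluoromethyl group, while C3 is a methylene end.

What could be inferred from these structures alone? The forecaster reasoned that attack at C8 would be demanding because C8 would end up quaternary. It expected C2-C8 to stay long at the transition state, and it expected O5-C3 to be shorter because C3 would be the open terminal carbon. The barrier needed a separate argument. The forecaster reasoned that the trifluoromethyl group would lower the orbitals of partner B, which should help partner A. It also reasoned that the pull of that group and the load on C8 would raise the barrier. The forecaster concluded that these effects would balance at one definite height. The forecaster pictured a geometry roughly midway between reactants and product, and it expected a central transition state.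

Each of these claims needs testing, and the first thing to settle is what kind of path connects the two sides. Here the path has a single stage, and its saddle point has a single imaginary frequency of 382i cm-1.

How long are the forming bonds at that point? The optimised structure has C2-C8 at 2.23 Å at the transition state. The forecast of 2.40 Å for C2-C8 turned out 0.17 Å too long. On the oxygen side the same structure has O5-C3 at 1.93 Å. The forecast of 2.10 Å for O5-C3 turned out 0.17 Å too long. For scale, the finished ring has C2-C8 at 1.58 Å at the product end of the path and O5-C3 at 1.42 Å.

A length says nothing directly about the electrons. The next thing to know is how much bond stands between these atoms, and by bond order is meant the Wiberg bond order in the IAO basis, by charge the IAO charge, at B3LYP-D3(BJ)/def2-SVP. The calculation has C2-C8 with a bond order of 0.37 at the transition state and O5-C3 with a bond order of 0.47. Beside them stand C2-N4 with a bond order of 1.34, C8-C3 with a bond order of 1.40 and O5-N4 with a bond order of 1.19. Progress can be put as one figure: on average the two forming bonds stand at 43% of their change in bond order. The two forming bonds also have a synchronicity of 0.91 at the transition state. The blind forecast that the transition state would be central holds: the transition state is central.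

What remains is the energy, and a sceptic wants its terms defined before any value: unless something else is named, an energy here is an electronic energy at ωB97M-V/def2-TZVP on geometries from B3LYP-D3(BJ)/def2-SVP in the gas phase and a barrier is counted from the separated molecules. What does it take to bring the two molecules into their shapes at the saddle point? The electronic distortion energy of partner A at B3LYP-D3(BJ)/def2-SVP in the gas phase, 15.7 kcal/mol, and that of partner B, 15.9 kcal/mol, are about the same. Against that cost stands an electronic interaction energy of -26.5 kcal/mol between the two distorted partners at the transition state at B3LYP-D3(BJ)/def2-SVP in the gas phase.

Does charge pass between the partners on the way there? Partner A has given up 0.08 e of charge at the transition state, and partner B has taken up 0.08 e of charge at the transition state. Which pair of frontier orbitals lies closer? The gap from the HOMO of partner B to the LUMO of partner A at B3LYP-D3(BJ)/def2-SVP, 7.4 eV, is larger than the gap from the HOMO of partner A to the LUMO of partner B at B3LYP-D3(BJ)/def2-SVP, 5.2 eV.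

How much energy does the whole step set free? The step ends with a -31.2 kcal/mol reaction energy between the separate, relaxed molecules of the two sides, in electronic energy at ωB97M-V/def2-TZVP//B3LYP-D3(BJ)/def2-SVP in the gas phase.

That leaves the height of the climb. One figure from the calculation is a barrier that comes to 5.2 kcal/mol above the separated molecules, in electronic energy at B3LYP-D3(BJ)/def2-SVP in the gas phase. The second figure is a barrier that comes to 10.9 kcal/mol above the separated molecules, in electronic energy at ωB97M-V/def2-TZVP//B3LYP-D3(BJ)/def2-SVP in the gas phase. The blind forecast of 18.0 kcal/mol for the barrier in electronic energy above the separated molecules at ωB97M-V/def2-TZVP//B3LYP-D3(BJ)/def2-SVP in the gas phase turned out 7.1 kcal/mol too high.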